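How high is the barrier to turning the amide in this molecule? Here is the drawing: `COCCCNc1cc(-n2nc(C)c3c2[CH2:6][N:1]([C:4]([c:2]2ccc(C)cc2)=[O:3])[CH2:5]C3=O)ccc1C(N)=O`. The bond that moves is C4-N1, which joins the carbonyl carbon C4 to the ring nitrogen N1. No bond forms or breaks: this is a turn about the carbon-nitrogen bond in a tertiary amide. N1 belongs to a six-membered ring fused to a pyrazole. Its two ring neighbours are methylene carbons: C5 leads on to the ring ketone, and C6 is bonded directly to a pyrazole carbon. C4 carries O3 and also C2, which belongs to a benzene ring with a methyl group opposite the point of attachment. At the far end of the molecule, a pyrazole nitrogen holds a second benzene ring, which bears a primary amide and an amino chain ending in a methyl ether. Behind both geometries and energies stands OrbMol v2 (a neural network potential).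

The drawing leaves several things open. Which ring carbon, C5 or C6, lies on the side of O3, and does that change during the motion? How far does the carbonyl swing by the saddle point? Does C4-N1 stretch on the way over? Does N1 keep its shape, or does it fold? Does the benzene ring at C4 sit still while the amide turns? And how far apart do the two forms lie in energy?

The side of O3 is held by C5 at the start and by C6 at the end. Two torsions about the moving bond trace the path. The torsion O3-C4-N1-C6 reads 64° at the saddle, against about 180° at the start and about 5° at the end. At the start the torsion O3-C4-N1-C5 is about -20°, at the transition state -61°, at the end about -155°. At the transition state C5 and C6 straddle the carbonyl plane and lean toward O3. Now for the bond itself and its neighbours. At the start C4-N1 is 1.38 Å, at the transition state 1.45 Å, at the end 1.38 Å. The angle sum at N1 is 357° at the start, about 330° at the saddle point and 357° at the end. At the saddle point C4-O3 stands at 1.21 Å; it is 1.21 Å at the start and 1.22 Å at the end. C4-C2 is 1.50 Å at the start, 1.48 Å at the transition state and 1.50 Å at the end. A turn about C4-C2 comes with the motion. OrbMol v2 was trained to match ωB97M-V in def2-TZVPD. That leaves the energies, the last part of this walk. Counting starts at the first minimum, with gas-phase electronic energy, unless noted. The path crosses a saddle point 12.0 kcal/mol above the start in electronic energy, and it carries a barrier of 11.7 kcal/mol in free energy (298 K, one atmosphere, low modes after Grimme). The barrier is that of one starting conformer. Counted from the start, the final form is 1.2 kcal/mol higher in electronic energy. The free energy of the step at 298 K comes to 0.7 kcal/mol. Leaving the final form takes 10.8 kcal/mol in electronic energy for the reverse step. Only one of the two ways over the top was calculated.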